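At the reactant end of the path, before any bond has started to change, there is a single molecule: a six-membered ring of one sulfur, one oxygen and four carbons. The reaction as drawn is `O=[S@:1]1[CH2:4][CH:5]=[CH:7][C@@H:6](c2ccc(Cl)cc2)[O:9]1>>O=[S:1]=[O:9].Clc1ccc(/[CH:6]=[CH:7]/[CH:5]=[CH2:4])cc1`. As drawn, from left to right, this step is a retro-hetero-Diels-Alder loss of sulfur dioxide from a sultine to a diene.

Read around the ring of the sultine, the atoms run S1, C4, C5, C7, C6, O9, and O9 is bonded to S1. Sulfur S1 carries a further oxygen, unlabelled, doubly bonded and outside the ring. C4 is a methylene group, with two hydrogens and no other substituent. C5 and C7 each carry one hydrogen and share the one double bond of the ring. C6 is the one ring carbon with a substituent: it bears a hydrogen and an aryl ring, and it is bonded to O9. That aryl ring has a chlorine para to its point of attachment. The aryl group thus sits directly on a reacting atom, while the chlorine sits on no reacting atom. S1 and C6 are both drawn as stereocentres.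

Two bonds break, C4-S1 and C6-O9, and these are the two links between the sulfur unit and the carbon chain. The sulfur unit leaves as sulfur dioxide, made up of S1, O9 and the unlabelled oxygen. Within it, O9-S1 rises to a double bond, and sulfur ends with two double bonds to oxygen. The chain of C4, C5, C7 and C6 stays intact. C4-C5 rises to a double bond, C7-C6 rises to a double bond, and C5-C7 drops to a single bond. The chain therefore goes from one double bond at its centre to two at its ends. In the diene, C4 is a terminal methylene, C6 still bears the aryl group and its hydrogen, and the double bond C7-C6 is drawn trans. Every atom of the sultine ends up in one of the two products. The transition state is endo, and its reacting atoms form a ring of six atoms.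

A bond's progress is the share made of its change in Wiberg bond order from end to end of the path; the energies, electronic, in the gas phase, at B3LYP-D3(BJ)/def2-SVP, count from the minimum at the reactant end of the path. 16.3 kcal/mol up to the saddle point, +4.4 kcal/mol from end to end of the path. The saddle point has C4-S1 at 2.18 Å (bond order 0.48) and C6-O9 at 1.97 Å (bond order 0.40). On the mean the two breaking bonds have come 51% of their way at the saddle point; the 134 steps of its class computed alike show a median of 55%, eight of ten between 52% and 57%: this step lies at the lower edge of that span, within a point of its end. Of these steps the half with a reaction energy of +6.8 kcal/mol or under has its saddle points at a median of 54%, the other half at 56%: in this class the bonds have come less far at the saddle points of the less uphill steps; this step is of the less uphill half. Beside two other classes computed alike, from the most downhill on, each with its median reaction energy and the median of how far the bonds have come at its saddle points: 44 steps of the kind a [2+2] cycloaddition of a ketene with an alkyne to a cyclobutenone: -40.1 kcal/mol, 42%; 170 steps of the kind a loss of carbon dioxide from a beta-lactone ([2+2] cycloreversion to an alkene): -14.9 kcal/mol, 59%; this step's own class, 134 steps: +6.8 kcal/mol, 55%. Within 3 points of the median of this step's class: there lie eight of ten or more of its steps, and so much a next step of the class has to allow for; less far the less uphill that next step is.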